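Start with the groups in `CCOC(=O)[C:5]1=[CH:7][CH2:1][C:3](=[O:9])[C@H:8]1C>>CCOC(=O)/[C:5]([CH:7]=[CH2:1])=[CH:8]/C.[C-:3]#[O+:9]`: an ethyl ester sits on C5, a methyl group and one hydrogen sit on C8, C1 carries two hydrogens and C7 carries one. As drawn, from left to right, this step is a cheletropic loss of carbon monoxide from a cyclic ketone to a diene.

The left side is a single molecule, a five-membered ring ketone with one carbon-carbon double bond in the ring. That ring runs from the ketone carbon C3 through C1, C7, C5 and C8 back to C3, with the double bond between C7 and C5, and C8 is a stereocentre. The right side holds two molecules. One is carbon monoxide, made up of C3 and O9. The bond between these two atoms is drawn double on the left and triple on the right. The other is an open-chain ethyl ester, a diene with the carbon chain C1, C7, C5, C8. C1 is its methylene end, C8 is its other end and bears the methyl group, and the ester stands on the inner carbon C5. C1-C3 breaks and C8-C3 breaks, and these are the two bonds that tie the ketone carbon into the ring. C1-C7 rises to a double bond. C5-C8 rises to a double bond. C7-C5 drops to a single bond.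

Reaction energies are differences between the separate, relaxed molecules of the two sides; the two levels differ in how the energy is computed, not in the structures: the geometries are those of B3LYP-D3(BJ)/def2-SVP; the energies are electronic, in the gas phase. This step's reaction energy reads 27.5 kcal/mol at B3LYP/def2-SVP and 31.4 kcal/mol at B3LYP-D3(BJ)/def2-SVP: a shift of +3.9 kcal/mol. For this class (454 counted steps), the median shift is +3.7 kcal/mol, with eight of ten between +2.7 kcal/mol and +4.2 kcal/mol; this step is among those counted and lies inside that span. For a further step of this class, add 3.7 kcal/mol to its reaction energy at B3LYP/def2-SVP to estimate the one at B3LYP-D3(BJ)/def2-SVP, give or take 1.0 kcal/mol (how far that span reaches from its median); what the margin covers is the shift's spread among the counted steps, not the error of either level. This step by the rule: 27.5 kcal/mol plus 3.7 kcal/mol comes to 31.2 kcal/mol; the value computed at B3LYP-D3(BJ)/def2-SVP is 31.4 kcal/mol, 0.2 kcal/mol away, inside the margin.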